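Exam question: for the step `[CH:9](=[CH2:11])[CH2:5][O:7][c:1]1[cH:8][c:6]2ccc(-c3cccc(O)c3)c[c:12]2[c:2]([cH:4]1)C#N>>c1[c:12]2=[C:2](C#N)[C@@H:4]([CH2:11][CH:9]=[CH2:5])[C:1](=[O:7])[CH:8]=[c:6]2ccc1-c1cc(ccc1)O`, how high is the barrier, and how long are the forming bond C11-C4 and the breaking bond C5-O7 in the transition state?

The forecaster could see the structures, the bonds that change, the level and the medium; it could see no number of the calculation. As drawn, the step is the Claisen rearrangement of an allyl aryl ether.

Read from the drawing, the reactant carries an allyl group on O7, with C5 bonded to O7, C9 in the middle and C11 at the terminal methylene. C4 is the ring carbon between C1, which bears O7, and C2, which bears the cyano group. The ring system is a naphthalene, and a hydroxyphenyl group stands on its second ring. In the product C11 is bonded to C4, and C4 bears a hydrogen and the allyl group. C5 and O7 are no longer bonded there. C11-C4 forms and C5-O7 breaks. O7-C1 rises to a double bond, C9-C5 becomes a double bond, and C11-C9 becomes single. In the product C2-C12 and C6-C8 are drawn as double bonds.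

The forecaster pictured a concerted shift of the allyl group from O7 to C4. It reasoned that attack at this position would dearomatise both rings of the bicycle. The forecaster thought that the product should lie strongly uphill. It assumed that part of this penalty would appear at the saddle point. The forecaster concluded that the barrier should stand above that of an ordinary aryl allyl ether. It judged that a step this endothermic should have a late and product-like transition state. The forecaster expected a well-stretched C5-O7 bond and a comparatively advanced C11-C4 bond.

Behind both energies and geometries stands a neural network potential named OrbMol v2. The scale is gas-phase electronic energy, from the minimum at the start of the path. For this reactant the computation shows a barrier of 44.0 kcal/mol. The blind forecast of 44.0 kcal/mol for the barrier turned out right to the printed digit. A single starting conformer stands behind the barrier.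

Now the bond that breaks. The bond orders are of Wiberg's kind, by GFN2-xTB. The carbon-oxygen bond has C5-O7 of length 1.42 Å at the start of the path and C5-O7 at 2.13 Å at the saddle point. The guess of 2.40 Å for C5-O7 ended up 0.27 Å too long. The optimised structure carries a C5-O7 bond order of 0.28, beside an O7-C1 bond order of 1.46 and a C9-C5 bond order of 1.53. Within the allyl unit stands a C11-C9 bond order of 1.40. Across the ring come a C4-C2 bond order of 1.23, a C2-C12 bond order of 1.36 and a C6-C8 bond order of 1.46.

The bond that forms carries a C11-C4 bond order of 0.41. Its length comes out as C11-C4 at 1.56 Å at the product end and C11-C4 at 2.08 Å at the transition state. The forecast of 2.15 Å for C11-C4 turned out 0.07 Å too long. The potential was fitted to ωB97M-V/def2-TZVPD. The energy of the saddle point was lowered by three tenths of a kcal/mol, to match DFT on like steps.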